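Student: When methyl azide meets the nitroalkene, what happens between the two separate molecules and the ring, and where does the energy top out?

Tutor: Let us begin at the reactant end, where the two molecules lie side by side and every bond is still as drawn. One partner is the azide `C[N:4]=[N+:8]=[N-:6]`. It is a chain of three nitrogens: N4 carries the methyl group, N8 sits in the middle with the formal positive charge, and N6 is the terminus with the formal negative charge. The other partner is `C[C:9]([N+](=O)[O-])=[CH2:2]`. Its double bond joins C9, which bears a methyl group and the nitro group, to C2, a plain methylene end.

Now look at the product, `C[N:4]1[N:8]=[N:6][CH2:2][C@:9]1(C)[N+](=O)[O-]`. It is a ring of five atoms: N4, N8, N6, C2 and C9. To get there, two bonds form. N4-C9 is a new bond between the methyl-bearing nitrogen and the nitro-bearing carbon. N6-C2 is a new bond between the terminal nitrogen and the methylene carbon. Inside the alkene, C9-C2 drops to a single bond. Inside the azide, N4-N8 drops to a single bond as well, while N8 and N6 are drawn with a double bond on both sides of the arrow. C9 ends up with four different neighbours, so it becomes a stereocentre.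

That leaves the questions the drawing does not settle. Does the path pass through any resting point between the partners and the ring? Where along the bond changes does the energy reach its top? How long are the two new bonds there, and how high is the top?

Two conventions are needed to read what comes next. For the energies, barriers are counted from the complex of the two partners; unless something else is named they are given in electronic energy, in the gas phase, at B3LYP-D3(BJ)/def2-SVP. For the bonds, by bond order is meant the Wiberg bond order in the IAO basis.

On the question of a resting point, the path runs in one stage. The reacting atoms form a ring of five atoms at the transition state, the same five that make up the product ring.

Next, walk along the path to the top and look at the two gaps, nitrogen to carbon, on either side of that ring. In the calculation, at 42% of the stretch of the path in which the bonds change the electronic energy at B3LYP-D3(BJ)/def2-SVP in the gas phase is 19.0 kcal/mol above the complex of the two partners, with N4-C9 at 2.16 Å (bond order 0.31), N6-C2 at 2.03 Å (0.43). This point is the saddle itself, and judged by how far the bond changes have come, the transition state is early.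

How high is that, stated as a barrier? The geometry level yields a 19.0 kcal/mol barrier in electronic energy above the complex of the two partners at B3LYP-D3(BJ)/def2-SVP in the gas phase. A single-point energy on the same geometries returns a 22.6 kcal/mol barrier in electronic energy above the complex of the two partners at ωB97M-V/def2-TZVP//B3LYP-D3(BJ)/def2-SVP in the gas phase.

Student: And past the top, what do I look at?

Tutor: Keep your eye on the same two contacts and go almost to the product end, where the five atoms have all but become the drawn ring. Ask again what the two lengths and bond orders are, and where the energy stands against the starting complex. The computed path shows that at 96% of the stretch of the path in which the bonds change the electronic energy at B3LYP-D3(BJ)/def2-SVP in the gas phase is 14.0 kcal/mol below the complex of the two partners, with N4-C9 at 1.56 Å (bond order 0.91), N6-C2 at 1.50 Å (0.98).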